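What happens to this tetrazole ring when it gives up dinitrogen, and how high is the climb?

Good question, and the place to begin is the drawing: `CN(C)C(=O)c1ccc(-[n:3]2[n:8][n:9][c:6](C)[n:7]2)cc1>>CN(C)C(=O)c1ccc([N-:3][N+:7]#[C:6]C)cc1.[N:9]#[N:8]`. The molecule on the left has a five-membered ring of four nitrogens and one carbon. Go round it and you meet N3, N8, N9, C6 and N7, and then N3 again. N3 carries a benzene ring, and that benzene ring bears a dimethylamide group at the position opposite N3. C6 carries a methyl group. N8 and N9 are neighbours and carry nothing but their ring partners, and N7 stands between C6 and N3.

On the right stand two species. One is dinitrogen, made of N8 and N9. The other is an open chain: the benzene ring still hangs on N3, which now has a negative formal charge; N3 is joined to N7, which has a positive formal charge; and N7 is joined by a triple bond to C6, which keeps its methyl group. Comparing the two sides, two bonds break: C6-N9 and N3-N8. These are the two bonds that tie the pair N8 and N9 to the rest of the ring, and N3, N7 and C6 stay joined in the chain. From the drawing alone, the sequence of these two breaks stays open, and so do the position and the height of the transition state.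

The step drawn here, read from left to right, is a loss of dinitrogen from a 2,5-disubstituted tetrazole to a nitrile imine.

Two conventions hold from here on. Energies are given in electronic energy at B3LYP-D3(BJ)/def2-SVP in the gas phase, unless something else is named, and a barrier is counted from the minimum at the reactant end of the path. Bond orders are Wiberg bond orders in the IAO basis.

Take the two bonds that break, C6-N9 and N3-N8. 1% into the stretch of the path in which the bonds change, the electronic energy at B3LYP-D3(BJ)/def2-SVP in the gas phase stands at 10.9 kcal/mol above the minimum at the reactant end of the path; C6-N9 is 1.37 Å long (bond order 1.28), N3-N8 is 1.44 Å long (1.15).

Do C6-N9 and N3-N8 change together or one after the other? Along the path N3-N8 changes before C6-N9. On the path, N3-N8 is half changed at 31% of the stretch of the path in which the bonds change, and C6-N9 is half changed at 55% of that stretch.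

Where does the transition state lie? The transition state comes at 60% of that stretch. Judged by how far the bond changes have come, the transition state is late.

How high does that point stand? The calculation gives a barrier of 38.5 kcal/mol in electronic energy above the minimum at the reactant end of the path at B3LYP-D3(BJ)/def2-SVP in the gas phase. Beside it stands a barrier of 46.1 kcal/mol in electronic energy above the minimum at the reactant end of the path at ωB97M-V/def2-TZVP//B3LYP-D3(BJ)/def2-SVP in the gas phase.

Beyond the transition state, look again at C6-N9 and N3-N8. 75% into the stretch of the path in which the bonds change, the electronic energy at B3LYP-D3(BJ)/def2-SVP in the gas phase stands at 34.7 kcal/mol above the minimum at the reactant end of the path; C6-N9 is 2.04 Å long (bond order 0.25), N3-N8 is 2.29 Å long (0.18). At 75% of that stretch the path is not yet at its end: the energy there lies 17.2 kcal/mol above the minimum at the product end of the path. The step has a reaction energy of 17.5 kcal/mol in electronic energy between the minima at the two ends of the path at B3LYP-D3(BJ)/def2-SVP in the gas phase.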